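`C[C:1](=O)[C:8](N)(N)/[CH:5]=[CH:3]\C`

C1-C3 is the bond to be made and C8-C1 the bond to be broken in `C[C:1](=O)[C:8](N)(N)/[CH:5]=[CH:3]\C>>C[C:1](=O)[CH:3](C)[CH:5]=[C:8](N)N`. By its class are meant the steps of two public data sets, computed anew, that share its pattern of bonds formed, broken and changed in order between the same elements.

What is the starting molecule? It is an open chain, with no ring drawn in it. C8 carries four groups and no hydrogen: two amino groups, the acetyl group through its carbonyl carbon C1, and the alkenyl chain through C5. C1 bears its carbonyl oxygen and a methyl group. C5 and C3 are joined by the double bond of the chain. Each of them bears one hydrogen, and C3 bears a methyl group as well.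

Which atoms take part? Four carbons do, and in the reactant they lie in a row in the order C1, C8, C5, C3. C1 stands at one end of that row and C3 at the other. The two amino groups stay on C8 throughout, and the carbonyl oxygen and methyl group stay on C1.

What do the four carbons form on the path between the two molecules? At the saddle point, C1, C8, C5 and C3 form a ring of four atoms.

What is new in the product `C[C:1](=O)[CH:3](C)[CH:5]=[C:8](N)N`? C8-C5 rises to a double bond and C5-C3 drops to a single bond. C3 now bears the acetyl group beside its methyl group and its hydrogen, and C8 now bears the two amino groups and the double bond to C5. The product is again an open chain, and it is still a ketone.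

Geometries from B3LYP-D3(BJ)/def2-SVP; on them electronic energies in the gas phase, barriers from the minimum at the reactant end of the path.

The barrier of this step: 51.3 kcal/mol at B3LYP/def2-SVP; 51.6 kcal/mol at B3LYP-D3(BJ)/def2-SVP; the move, +0.3 kcal/mol. Over 808 steps of the class, computed alike, that change has a median of -0.4 kcal/mol; its middle eight tenths run from -1.4 kcal/mol to +0.4 kcal/mol: this step lies inside that span. The class's median move, -0.4 kcal/mol, is small: what counts on a next step of this class computed alike is the allowance: the barrier at B3LYP/def2-SVP with the median added came within 1.0 kcal/mol of the barrier at B3LYP-D3(BJ)/def2-SVP in eight of ten or more of these steps. For this step too the sum came within the allowance: 50.9 kcal/mol, 0.7 kcal/mol from its barrier at B3LYP-D3(BJ)/def2-SVP; without the median added the miss is 0.3 kcal/mol; this step is itself among the 808 steps counted. This step's barrier is better taken from ωB97M-V/def2-TZVP, which on the same geometries gives 60.2 kcal/mol.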